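`CC[c:8]1[n:1][s:2][c:3](=O)[o:7]1`

Study notes, read off the drawing. An ethyl group sits on C8, and C3 carries a carbonyl oxygen outside the ring; N1 and S2 have no substituent. The reaction as drawn: `CC[c:8]1[n:1][s:2][c:3](=O)[o:7]1>>CC[C:8]#[N+:1][S-:2].O=[C:3]=[O:7]`. As drawn, from left to right, this step is a loss of carbon dioxide from a 1,3,4-oxathiazol-2-one to a nitrile sulfide. The reactant, `CC[c:8]1[n:1][s:2][c:3](=O)[o:7]1`, is a five-membered ring of two carbons, one nitrogen, one sulfur and one oxygen. Going round it, the atoms run C8, N1, S2, C3, O7, and O7 closes back onto C8. The product side has two separate molecules. One is `CC[C:8]#[N+:1][S-:2]`, an open chain with C8 triply bonded to N1, a formal positive charge on N1, and a formal negative charge on S2 at the chain end. The other is `O=[C:3]=[O:7]`, carbon dioxide, with C3 between O7 and the carbonyl oxygen. Two bonds break, C8-O7 and S2-C3, and no bond joins atoms that were apart in the reactant. C3-O7 rises to a double bond. A reaction energy is the difference between the separate, relaxed molecules of the two sides; electronic energies in the gas phase are used throughout; the two levels differ in how the energy is computed, not in the structures: the geometries are those of B3LYP-D3(BJ)/def2-SVP. For this step the calculation gives a reaction energy of 15.4 kcal/mol at B3LYP-D3(BJ)/def2-SVP and of 21.6 kcal/mol at ωB97M-V/def2-TZVP: a shift of +6.2 kcal/mol. Within the class, over 261 counted steps, the same change of level shifts the reaction energy by +7.5 kcal/mol in the median, by +6.1 kcal/mol to +9.0 kcal/mol in eight of ten; this step, one of those counted, lies inside that span. For a further step of this class, the estimate of the reaction energy at ωB97M-V/def2-TZVP is the value at B3LYP-D3(BJ)/def2-SVP plus 7.5 kcal/mol, allowing 1.5 kcal/mol (how far that span reaches from its median); the margin tells how well the one level can stand in for the other in this class, not how accurate either is. This step by the rule: 15.4 kcal/mol plus 7.5 kcal/mol comes to 22.9 kcal/mol; the value computed at ωB97M-V/def2-TZVP is 21.6 kcal/mol; the two values lie 1.3 kcal/mol apart, inside the margin.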